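`ClC(Cl)(Cl)[C:9]([O:3][C@@H:8](Cc1ccccc1)[CH:2]=[CH2:6])=[NH:4]`

I look at the groups on the reacting atoms first. C9 carries the trichloromethyl group and is bonded to O3 and, doubly, to N4. C8 carries the benzyl group and sits between O3 and C2. C2 is double-bonded to C6, a methylene end. I write the step down: `ClC(Cl)(Cl)[C:9]([O:3][C@@H:8](Cc1ccccc1)[CH:2]=[CH2:6])=[NH:4]>>ClC(Cl)(Cl)[C:9](=[O:3])[NH:4][CH2:6]/[CH:2]=[CH:8]/Cc1ccccc1`.

As drawn, from left to right, this step is a [3,3]-sigmatropic rearrangement of an allylic imidate to an amide (the Overman type).

I commit to the bonds. N4-C6 forms. O3-C8 breaks. C9-O3 rises to a double bond, and N4-C9 drops to a single bond. C8-C2 rises to a double bond, and C2-C6 drops to a single bond. At the transition state the reacting atoms form a ring of six atoms, a chair.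

What should this cost? The forecaster reasoned that such a shift would need sustained heating in the absence of a metal. It argued that the trichloromethyl group on C9 would polarize the forming and breaking bonds. It reasoned that this pull would lower the barrier against an unsubstituted imidate. It thought that the benzyl group on C8 would be a spectator.

And what should the step release? The forecaster argued that trading a carbon-nitrogen double bond and a carbon-oxygen single bond for a carbon-oxygen double bond and a carbon-nitrogen single bond would release a good deal of energy. It reasoned that the terminal alkene becoming an internal trans alkene would add further stabilization. It judged that the change at the carbon bearing the heteroatom would cost little.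

Now I need a number. Energies are given in electronic energy at ωB97M-V/def2-TZVP//B3LYP-D3(BJ)/def2-SVP in the gas phase, unless something else is named, and a barrier is counted from the reactant at its lowest located minimum. The calculation gives a 34.3 kcal/mol barrier in electronic energy above the reactant at its lowest located minimum at ωB97M-V/def2-TZVP//B3LYP-D3(BJ)/def2-SVP in the gas phase. The blind forecast of 27.0 kcal/mol for the barrier in electronic energy above the reactant at its lowest located minimum at ωB97M-V/def2-TZVP//B3LYP-D3(BJ)/def2-SVP in the gas phase was 7.3 kcal/mol too low.

I move through the kinds of energy, one at a time. The next kind brings a 33.0 kcal/mol barrier in electronic energy with zero-point energy above the reactant at its lowest located minimum at ωB97M-V/def2-TZVP//B3LYP-D3(BJ)/def2-SVP in the gas phase. Then I write down a 32.6 kcal/mol barrier in enthalpy above the reactant at its lowest located minimum at ωB97M-V/def2-TZVP//B3LYP-D3(BJ)/def2-SVP in the gas phase. After that I reach a 34.1 kcal/mol barrier in free energy (harmonic, 1 atm) above the reactant at its lowest located minimum at ωB97M-V/def2-TZVP//B3LYP-D3(BJ)/def2-SVP in the gas phase.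

A standard state for a dissolved species fixes the concentration at which its free energy is counted. With that settled, I note a 34.1 kcal/mol barrier in free energy (harmonic, 1 M) above the reactant at its lowest located minimum at ωB97M-V/def2-TZVP//B3LYP-D3(BJ)/def2-SVP in the gas phase. The treatment of low modes then gives a 33.7 kcal/mol barrier in free energy (low modes after Grimme, 1 atm) above the reactant at its lowest located minimum at ωB97M-V/def2-TZVP//B3LYP-D3(BJ)/def2-SVP in the gas phase.

Now I hold the geometries fixed and change only the level. On the geometries optimised at B3LYP-D3(BJ)/def2-SVP, the saddle point's and those of the minima on both sides, the barrier in electronic energy above the reactant at its lowest located minimum in the gas phase comes to 28.4 kcal/mol at B3LYP-D3(BJ)/def2-SVP, 31.9 kcal/mol at B3LYP/6-31G(d), 27.5 kcal/mol at B3LYP-D3(BJ)/6-31G(d), 31.3 kcal/mol at PBE0-D3(BJ)/def2-TZVP and 34.3 kcal/mol at ωB97M-V/def2-TZVP.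

I take one shift. Set against B3LYP-D3(BJ)/def2-SVP, PBE0-D3(BJ)/def2-TZVP//B3LYP-D3(BJ)/def2-SVP raises the barrier, counted from the reactant at its lowest located minimum, by 2.9 kcal/mol, both in electronic energy in the gas phase.

A continuum medium comes last. Going from the gas phase to the SMD (solvation model based on density) continuum model of acetonitrile at B3LYP-D3(BJ)/def2-SVP, in electronic energy, lowers the barrier, counted from the reactant at its lowest located minimum, by 2.5 kcal/mol.

Where does the step lead? I land on a -16.3 kcal/mol reaction energy in electronic energy between the minima at the two ends of the path at ωB97M-V/def2-TZVP//B3LYP-D3(BJ)/def2-SVP in the gas phase. The blind forecast of -18.0 kcal/mol for the reaction energy in electronic energy between the separate, relaxed molecules of the two sides at ωB97M-V/def2-TZVP//B3LYP-D3(BJ)/def2-SVP in the gas phase was 1.7 kcal/mol too low, which counts as a hit.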